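`CC(=O)c1ccc(/[CH:5]=[CH:9]/[CH2:1][SiH2:2]C)cc1>>CC(=O)c1ccc([C@H:5]([SiH2:2]C)[CH:9]=[CH2:1])cc1`

`C[SiH2:2][CH2:1]/[CH:9]=[CH:5]/c1ccc(F)cc1>>C[SiH2:2][C@H:5](c1ccc(F)cc1)[CH:9]=[CH2:1]`

As drawn, from left to right, either reaction is a 1,3-silyl shift of an allylsilane.

The single change between the two structures lies in the aryl group on C5: the 4-acetylphenyl member carries an acetyl group on the ring carbon para to the attachment point of C5, and the 4-fluorophenyl member carries a fluorine atom at that ring position. This aryl group sits directly on C5, an atom that gains a bond, while the acetyl group or the fluorine atom stands further off, across the ring. Each reactant has a carbon-carbon double bond between C5 and C9; C9 is bonded to the methylene carbon C1, and C1 holds the silicon atom Si2, which bears one methyl group and two hydrogen atoms. In both reactions Si2-C5 forms and Si2-C1 breaks. C9-C5 drops to a single bond, and C1-C9 rises to a double bond. In each product Si2, with its methyl group and two hydrogen atoms, is bonded to C5, which also carries the aryl group, one hydrogen atom and C9. C9 and C1 make up a terminal vinyl group, and C5 is a stereocentre.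

A gap is called only where it is larger than 1.0 kcal/mol; both kinds of energy are computed on one set of geometries, optimised at B3LYP-D3(BJ)/def2-SVP, with the harmonic frequencies from there; for either member a barrier is the height above the reactant at its lowest located minimum; the barriers are given at B3LYP-D3(BJ)/def2-SVP, in the gas phase, all of them; a free energy here means 298.15 K and an ideal gas at 1 atm for every molecule.

In electronic energy the calculation gives 46.4 kcal/mol for the 4-acetylphenyl member and 47.9 kcal/mol for the 4-fluorophenyl member; the 4-acetylphenyl member's is the lower by 1.5 kcal/mol.

The 4-acetylphenyl member comes to a barrier of 46.8 kcal/mol in free energy, the 4-fluorophenyl member to one of 48.2 kcal/mol: the two lie 1.4 kcal/mol apart, and the 4-acetylphenyl member has the lower barrier.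

With the change of the kind of energy the 4-acetylphenyl member's barrier moves by +0.4 kcal/mol and the 4-fluorophenyl member's by +0.3 kcal/mol; the 4-fluorophenyl member's barrier less the 4-acetylphenyl member's makes a gap of +1.5 kcal/mol before the change and of +1.4 kcal/mol after, a move of 0.1 kcal/mol.

Across 245 counted pairs of 186 reactions in this class, the median size of a barrier's move is 0.4 kcal/mol, that of a gap's move 0.3 kcal/mol; 0.6 kcal/mol or less is the move of eight gaps in ten; of the 158 pairs whose gap is called in electronic energy, the order in free energy is the same in 145, the reverse in none and too close to call in 13; this pair is one of those counted.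

Where a further pair of the class comes in, the gap in free energy is usually found within 0.6 kcal/mol of the gap in electronic energy; a barrier by itself moves by 0.4 kcal/mol in the median, more than a gap (0.3 kcal/mol) but less than twice as far; how true the harmonic treatment is lies outside these numbers.

Worked on this pair: a move of 0.1 kcal/mol, within the allowance of 0.6 kcal/mol; the pair's order holds: the 4-acetylphenyl member has the lower barrier in electronic energy and in free energy.

How often such an estimate holds was counted on some computed cases of the class; for further cases it may hold less often.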